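Right. I take the drawing as it stands: `COC(=O)[C:1](C(C)=O)=[N+:4]=[N-:5].c1coc([C:3]#[CH:7])c1>>COC(=O)[C@:1]1(C(C)=O)[N:4]=[N:5][CH:7]=[C:3]1c1ccco1`. On the left, C1 carries the ester group and the acetyl group. C1 is also the carbon of the diazo unit, joined to N4, and N4 is joined to N5. The other molecule is a terminal alkyne. C3 bears the furan ring. C7 carries one hydrogen. Now I pair the ends. C1 meets C3, and N5 meets C7. So C1-C3 forms and N5-C7 forms. C1-N4 drops to a single bond. C3-C7 drops to a double bond. On the right, C1, N4, N5, C7 and C3 are closed into a ring. The ester and acetyl groups stay on C1, and the furan ring stays on C3.

The step drawn here, read from left to right, is a 1,3-dipolar cycloaddition of a diazo compound to an alkyne.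

At the saddle point the reacting atoms form a ring of five atoms. The saddle point and the minima on both sides were optimised at B3LYP-D3(BJ)/def2-SVP. I take that level as my base. Every other level here is a single point on those geometries. So I have three questions. How high is the barrier at the geometry's own level? What reaction energy comes with it? How far do these numbers differ at the two other levels?

What follows is electronic energy at B3LYP-D3(BJ)/def2-SVP in the gas phase, with each barrier counted from the separated molecules, wherever nothing else is named. For this step the calculation finds a barrier of 19.6 kcal/mol above the separated molecules, in electronic energy at B3LYP-D3(BJ)/def2-SVP in the gas phase. The step as a whole comes to a -44.0 kcal/mol reaction energy between the separate, relaxed molecules of the two sides, in electronic energy at B3LYP-D3(BJ)/def2-SVP in the gas phase.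

Now I keep the geometries and change the level. I take M06-2X/def2-TZVP next. This saddle point now carries a barrier of 28.9 kcal/mol above the separated molecules, in electronic energy at M06-2X/def2-TZVP//B3LYP-D3(BJ)/def2-SVP in the gas phase. The two ends of the step are separated by a -37.5 kcal/mol reaction energy between the separate, relaxed molecules of the two sides, in electronic energy at M06-2X/def2-TZVP//B3LYP-D3(BJ)/def2-SVP in the gas phase. I set that barrier against my base. From B3LYP-D3(BJ)/def2-SVP to M06-2X/def2-TZVP//B3LYP-D3(BJ)/def2-SVP the barrier, counted from the separated molecules, rises by 9.3 kcal/mol; both barriers are in electronic energy in the gas phase.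

One level remains, ωB97X-D/6-311+G(d,p). Here the saddle point carries a barrier of 26.8 kcal/mol above the separated molecules, in electronic energy at ωB97X-D/6-311+G(d,p)//B3LYP-D3(BJ)/def2-SVP in the gas phase. The step as a whole comes to a -43.5 kcal/mol reaction energy between the separate, relaxed molecules of the two sides, in electronic energy at ωB97X-D/6-311+G(d,p)//B3LYP-D3(BJ)/def2-SVP in the gas phase. Again I go back to my base. From B3LYP-D3(BJ)/def2-SVP to ωB97X-D/6-311+G(d,p)//B3LYP-D3(BJ)/def2-SVP the barrier, counted from the separated molecules, rises by 7.2 kcal/mol; both barriers are in electronic energy in the gas phase.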